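In `FC(F)(F)OC/[C:9](=[O+:1]/[O-:4])[CH2:6]OC(F)(F)F>>FC(F)(F)OC/[C:9]([O:1][OH:4])=[CH:6]/OC(F)(F)F`, the bond to be made is H6-O4 and the bond to be broken is H6-C6. The step drawn here, read from left to right, is a 1,4-shift of a hydrogen from the syn alkyl group of a carbonyl oxide to its end oxygen. The reactant is a carbonyl oxide, a neutral molecule that carries two formal charges: O1 bears the positive charge and O4 the negative one. O1 is double-bonded to C9 and singly bonded to O4, and O4 has no further partner. C9 holds two methylene groups, each carrying a trifluoromethoxy group through its oxygen. C6 is the labelled one of these two methylene carbons, and its substituents are H6, a second hydrogen, the trifluoromethoxy oxygen and C9. The atoms of the reacting chain are connected in a line: C6 is bonded to C9, C9 to O1 and O1 to O4, and H6 stands on the C6 end of that chain. H6-C6 breaks at the carbon end, and H6-O4 forms at the negatively charged oxygen end. In the same step, C6-C9 rises to a double bond and C9-O1 drops to a single bond. The product is a hydroperoxide with no formal charges: O4 now bears the former H6, C6 now bears one hydrogen beside its trifluoromethoxy group, and C9 now bears O1 and the remaining methylene group.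

Both barriers count from the reactant at its lowest located minimum, at B3LYP-D3(BJ)/def2-SVP, with geometries and harmonic frequencies of that level, as an ideal gas at 298.15 K and 1 atm; in this class one molecule passes through the saddle point. Zero-point energy, thermal enthalpy and entropy all change on the way up; the first two changes, and minus the temperature times the third, make the electronic barrier a free energy of activation. The electronic barrier of this step, 26.4 kcal/mol, becomes 23.5 kcal/mol in free energy: the correction amounts to -2.9 kcal/mol. The class is counted over 52 steps: their median correction is -2.5 kcal/mol, and four in five of them fall between -3.5 kcal/mol and -2.1 kcal/mol; the step told here lies inside that range. A margin of 1.0 kcal/mol around the electronic barrier less 2.5 kcal/mol took in at least four in five of these steps: keep it for a further step. Applied here the rule yields 23.9 kcal/mol, the calculation 23.5 kcal/mol; that leaves 0.4 kcal/mol, which is inside the margin.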